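Let us begin at the reactant end of the path, with both molecules intact and the reaction as drawn in front of you: `COC(=O)[CH:2]=[N+:3]=[N-:6].O=[N+]([O-])[C:1]1=[CH:7]CCC1>>COC(=O)[C@H:2]1[N:3]=[N:6][C@@:1]2([N+](=O)[O-])CCC[C@@H:7]12`. Take the left-hand partner, `COC(=O)[CH:2]=[N+:3]=[N-:6]`. Its carbon C2 carries the ester group and one hydrogen, and a double bond joins it to N3, the central nitrogen, which bears the formal positive charge. N6, at the tip of the chain, bears the formal negative charge. Now take the right-hand partner, `O=[N+]([O-])[C:1]1=[CH:7]CCC1`. You see a ring of five carbons with one double bond. That double bond is C7-C1. C1 carries the nitro group, and C7 carries one hydrogen.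

As drawn, from left to right, this step is a 1,3-dipolar cycloaddition of a diazo compound to an alkene.

Compare the two sides of the arrow and you can read off the changes for yourself. Two bonds form: C2-C7 and N6-C1. C2-N3 drops to a single bond, and C7-C1 drops to a single bond. Between N3 and N6 the drawing shows a double bond on both sides of the arrow. The ester group stays on C2, and the nitro group stays on C1. The atoms C2, N3, N6, C1 and C7 are now linked in a closed chain, so a new ring closes. The structure on the right holds two rings of five atoms that share one bond.

To follow this along the path, you need two conventions. Unless something else is named, an energy here is an electronic energy at B3LYP-D3(BJ)/def2-SVP in the gas phase and a barrier is counted from the complex of the two partners. Also, the bond orders are of Wiberg's kind, in the IAO basis.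

Start with the distances C2-C7 and N6-C1: the point at 1% of the stretch of the path in which the bonds change has an electronic energy at B3LYP-D3(BJ)/def2-SVP in the gas phase of 6.9 kcal/mol above the complex of the two partners, with 2.58 Å for C2-C7 (bond order 0.07), 2.65 Å for N6-C1 (0.04).

Where does the transition state lie? The transition state is reached at 38% of the stretch of the path in which the bonds change.

What do C2-C7 and N6-C1 look like there? The point at 38% of the stretch of the path in which the bonds change has an electronic energy at B3LYP-D3(BJ)/def2-SVP in the gas phase of 16.5 kcal/mol above the complex of the two partners, with 2.14 Å for C2-C7 (bond order 0.41), 2.31 Å for N6-C1 (0.26).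

And how high is the climb? The calculation gives a barrier that comes to 16.5 kcal/mol in electronic energy above the complex of the two partners at B3LYP-D3(BJ)/def2-SVP in the gas phase. Beside it, you have a barrier that comes to 18.7 kcal/mol in electronic energy above the complex of the two partners at ωB97M-V/def2-TZVP//B3LYP-D3(BJ)/def2-SVP in the gas phase.

How far have the two forming bonds come at the transition state? The two forming bonds have made 35% of their change in bond order at the transition state, on average: by that measure (under 40% early, over 60% late) it is early; where it lies on the way, in per cent of the stretch, is another measure.

The path runs in one stage.

Now follow the path onward and look at C2-C7 and N6-C1 again: the point at 98% of the stretch of the path in which the bonds change has an electronic energy at B3LYP-D3(BJ)/def2-SVP in the gas phase of 13.7 kcal/mol below the complex of the two partners, with 1.58 Å for C2-C7 (bond order 0.94), 1.65 Å for N6-C1 (0.85).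

The point at 98% of that stretch is not the path's end: its energy stands 4.3 kcal/mol above the minimum at the product end of the path.

This step has a -18.0 kcal/mol reaction energy in electronic energy between the minima at the two ends of the path at B3LYP-D3(BJ)/def2-SVP in the gas phase. B3LYP-D3(BJ)/def2-SVP puts this step's reaction energy too high: on the same geometries ωB97M-V/def2-TZVP gives -26.1 kcal/mol.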